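How far along its path does the saddle point of this step lie, and does this step go with its class?

Let us begin at the reactant end of the path, before any bond has started to change. Here is the step as drawn: `C[C@@:5]1([C:1](=O)c2ccc(C(F)(F)F)cc2)[CH:7]=[CH:9][CH:8]=[CH:6]1>>C[C:5]1=[CH:6][CH:8]=[CH:9][C@H:7]1[C:1](=O)c1ccc(C(F)(F)F)cc1`. As drawn, from left to right, this step is a [1,5]-sigmatropic shift of an acyl group around a cyclopentadiene ring.

Take the reactant on its own. The molecule `C[C:5]1([C:1](=O)c2ccc(C(F)(F)F)cc2)[CH:7]=[CH:9][CH:8]=[CH:6]1` is a neutral ketone built on a ring of five carbons. Four of those ring carbons, C6, C7, C8 and C9, carry one hydrogen each. As drawn, C7-C9 and C8-C6 are double bonds, and C9-C8, which links them, is a single bond. The fifth ring carbon, C5, is saturated and has no hydrogen. It bears a methyl group and the acyl group, and its ring neighbours are C6 and C7. The acyl group is attached through its carbonyl carbon, C1. Besides C5, this carbon bears a double-bonded oxygen and a benzene ring, and that benzene ring carries a trifluoromethyl group para to C1.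

Now look across the arrow. The product `C[C:5]1=[CH:6][CH:8]=[CH:9][C@H:7]1[C:1](=O)c1ccc(C(F)(F)F)cc1` is an isomer of the reactant, also neutral, with the same ring of five carbons. Its saturated ring carbon is C7, which bears one hydrogen and the acyl group. C5 keeps its methyl group and is now a carbon of a double bond.

The labels give the changes directly. C1-C7 forms and C1-C5 breaks, so the acyl group leaves a ring carbon bearing a methyl group and arrives at the neighbouring ring carbon, which bears a hydrogen. Inside the ring, C5-C6 rises to a double bond, and C9-C8 rises to a double bond. C7-C9 drops to a single bond, and C8-C6 drops to a single bond. The hydrogens on C6, C7, C8 and C9 stay where they are, and the carbonyl oxygen and the benzene ring travel with C1.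

A bond's progress is the share made of its change in Wiberg bond order from end to end of the path; the energies, electronic, in the gas phase, at B3LYP-D3(BJ)/def2-SVP, count from the minimum at the reactant end of the path. The barrier comes to 20.4 kcal/mol, the reaction energy to -4.9 kcal/mol. The saddle point has C1-C7 at 1.89 Å (bond order 0.44) and C1-C5 at 1.89 Å (bond order 0.44). There the two forming and breaking bonds have come 49% of their way on the mean; in its class, 97 steps computed alike, the median is 50% and eight of ten lie between 48% and 52%: this step lies at the lower edge of that span, within a point of its end. Cut in two at their median reaction energy, -1.7 kcal/mol, these steps stand so: the half with the lower reaction energies has its saddle points at a median of 49%, the other half at 50%: within a point of each other: in this class the two halves do not part; this step is of the half with the lower reaction energies. The 116 classes computed alike, cut in three by their median reaction energies: in the most downhill third (-107.7 kcal/mol to -31.9 kcal/mol) the classes' saddle points lie at a median of 27%, in the middle third at 40%, in the third at the uphill end (-6.0 kcal/mol to +37.8 kcal/mol) at 51%; this step's class, at -1.7 kcal/mol, is of the last third; for related steps textbooks know this direction, the more downhill the earlier the saddle point, as the Hammond postulate. A next step of this step's class has 2 points to allow for around the class's median: eight of ten or more of its steps keep within that.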